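`C[C@@H:5](c1ccncc1)/[CH:6]=[CH:9]\[CH:8]=[CH2:7]`

Two bonds to hydrogen carry this step: H5-C5 breaks and H5-C7 forms. In the reactant `C[C@@H:5](c1ccncc1)/[CH:6]=[CH:9]\[CH:8]=[CH2:7]`, H5 stands on C5, the carbon that also bears a methyl group and the pyridyl ring. From C5 the chain runs through C6, C9 and C8 to the terminal methylene carbon C7. The hydrogen thus passes from one end of a five-carbon chain to the other, and the double bonds between have to move along with it. C5-C6 rises to a double bond and C6-C9 drops to a single bond. C9-C8 rises to a double bond and C8-C7 drops to a single bond. The product `C/[C:5](c1ccncc1)=[CH:6]\[CH:9]=[CH:8]/[CH3:7]` is again a diene, now with C5 as one of its alkene carbons and with C7 as a methyl group. No atom enters or leaves, and reactant and product are isomers.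

How high is the saddle point of this hydrogen shift, and how does the number depend on the level at which the energy is evaluated? The convention comes before any value: unless something else is named, an energy here is an electronic energy at B3LYP-D3(BJ)/def2-SVP in the gas phase, and a barrier is counted from the reactant at its lowest located minimum. This is also the level of the geometries of the saddle point and of both minima; each other level is a single-point evaluation on those structures. For the hydrogen transfer the optimisation level gives a 32.6 kcal/mol barrier in electronic energy above the reactant at its lowest located minimum at B3LYP-D3(BJ)/def2-SVP in the gas phase. Across the step it finds a reaction energy in electronic energy between the separate, relaxed molecules of the two sides at B3LYP-D3(BJ)/def2-SVP in the gas phase that comes to -7.5 kcal/mol.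

What does the next level give? On the same structures there is a 35.4 kcal/mol barrier in electronic energy above the reactant at its lowest located minimum at M06-2X/6-31G(d)//B3LYP-D3(BJ)/def2-SVP in the gas phase. As for the shift, going from B3LYP-D3(BJ)/def2-SVP to M06-2X/6-31G(d)//B3LYP-D3(BJ)/def2-SVP, in electronic energy in the gas phase, raises the barrier, counted from the reactant at its lowest located minimum, by 2.8 kcal/mol. The step then has a reaction energy in electronic energy between the separate, relaxed molecules of the two sides at M06-2X/6-31G(d)//B3LYP-D3(BJ)/def2-SVP in the gas phase that comes to -6.6 kcal/mol.

The third level comes with a triple-zeta basis set. The saddle point now shows a 37.0 kcal/mol barrier in electronic energy above the reactant at its lowest located minimum at ωB97M-V/def2-TZVP//B3LYP-D3(BJ)/def2-SVP in the gas phase. Against the optimisation level, going from B3LYP-D3(BJ)/def2-SVP to ωB97M-V/def2-TZVP//B3LYP-D3(BJ)/def2-SVP, in electronic energy in the gas phase, raises the barrier, counted from the reactant at its lowest located minimum, by 4.4 kcal/mol. The two isomers are then separated by a reaction energy in electronic energy between the separate, relaxed molecules of the two sides at ωB97M-V/def2-TZVP//B3LYP-D3(BJ)/def2-SVP in the gas phase that comes to -4.8 kcal/mol.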